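Two methylene carbons flanking a ring sulfur and a side chain ending in a methyl ester stand out in the drawn reaction `COC(=O)C[C:3]1=[CH:5][CH2:8]S[CH2:1]1>>COC(=O)C[c:3]1[cH:5][cH:8]s[cH:1]1.[H][H]`. As drawn, from left to right, this step is a loss of dihydrogen from a five-membered ring (a 1,4-elimination across the ring). The reactant is a five-membered ring of one sulfur atom and four carbons, with one ring double bond, between C3 and C5. C1 and C8 are the two ring carbons bonded to sulfur, and each bears two hydrogens, among them H1 on C1 and H8 on C8. C1 is bonded to C3, which carries the side chain, a methylene group attached to the ester carbonyl. C8 is bonded to C5, which bears one hydrogen. The C1-H1 and H8-C8 bonds break, and the H8-H1 bond forms, giving dihydrogen as the second product. Within the ring, C5-C3 drops to a single bond, while C3-C1 and C8-C5 each rise to a double bond. The new ring is a thiophene, in which C1 and C8 each bear one hydrogen. Barriers from the reactant at its lowest located minimum, in electronic energy, in the gas phase, on geometries optimised at B3LYP-D3(BJ)/def2-SVP. This step's barrier is 64.8 kcal/mol at M06-2X/def2-TZVP and 63.6 kcal/mol at ωB97M-V/def2-TZVP: it moves by -1.2 kcal/mol. In its class, 266 steps computed alike, the same change comes to -1.1 kcal/mol in the median and to between -1.7 kcal/mol and -0.9 kcal/mol in eight of ten: this step lies inside that span. For a next step of this class computed alike, add the class's median to its barrier at M06-2X/def2-TZVP and allow 0.6 kcal/mol either way for the barrier at ωB97M-V/def2-TZVP: eight of ten or more of the counted steps lay inside. This step's own barriers, 64.8 kcal/mol at M06-2X/def2-TZVP and 63.6 kcal/mol at ωB97M-V/def2-TZVP, differ by 1.2 kcal/mol; the sum comes to 63.7 kcal/mol with the median, 0.1 kcal/mol away: within the allowance. The 266 steps counted do not include this step.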